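What happens to the bonds when this carbene meets this alkyne, and how high is the barrier of the step?

Good question, and the place to begin is the drawing itself, where the groups on the reacting atoms can be read straight off: `[Cl:5][C:8][Cl:2].COC(=O)[C:1]#[C:3]C(C)(C)C>>COC(=O)[C:1]1=[C:3](C(C)(C)C)[C@@:8]1([Cl:5])[Cl:2]`. As drawn, from left to right, this step is an addition of a singlet carbene to an alkyne (a cyclopropene forms).

Take the carbene, `[Cl:5][C:8][Cl:2]`, on its own. Its central atom, C8, carries two chlorine atoms, Cl5 and Cl2, and nothing else: it has two bonds, no hydrogen and no formal charge. Now take the alkyne, `COC(=O)[C:1]#[C:3]C(C)(C)C`. Its triple bond runs between C1 and C3. C1 carries the ester group, so its neighbour is a carbonyl carbon bearing a doubly bonded oxygen and a methoxy group. C3 carries a tert-butyl group, so its neighbour is a carbon bearing three methyl groups. Neither alkyne carbon has a hydrogen, and the two ends of the triple bond carry different groups.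

Next, compare the two sides of the arrow. No atom is lost: every atom of both reactants stands in the one product molecule. Two bonds form, both at C8: C8-C1 and C8-C3. The triple bond C1-C3 is drawn as a double bond on the right. What is new in `COC(=O)[C:1]1=[C:3](C(C)(C)C)[C:8]1([Cl:5])[Cl:2]` is a ring of three carbon atoms, C1, C3 and C8, with the double bond inside it. C8 now bears two ring bonds and both chlorine atoms, while C1 bears the ester group and C3 the tert-butyl group.

Gas phase, electronic energies, barriers from the complex of the two partners; the geometries come from B3LYP-D3(BJ)/def2-SVP. A complex of the two molecules lies 7.5 kcal/mol below them at B3LYP-D3(BJ)/def2-SVP, and the saddle point 5.3 kcal/mol below them: counted from the separated molecules the barrier would be negative, so the barriers here count from the complex. Keep basis-set superposition in mind: with a double-zeta basis, partners that sit close use each other's basis functions, so the complex and the saddle point both come out a few kcal/mol too low relative to the separated molecules. From B3LYP-D3(BJ)/def2-SVP to B3LYP-D3(BJ)/def2-TZVP this step's barrier goes from 2.2 kcal/mol to 2.5 kcal/mol: by +0.3 kcal/mol. In its class, 111 steps computed alike, the same change comes to +0.6 kcal/mol in the median and to between 0.0 kcal/mol and +1.1 kcal/mol in eight of ten: this step lies inside that span. The barrier at B3LYP-D3(BJ)/def2-SVP with the class's median added came within 0.6 kcal/mol of the barrier at B3LYP-D3(BJ)/def2-TZVP in eight of ten or more of these steps: allow for as much on a next step of the class. For this step the sum is 2.8 kcal/mol and the barrier at B3LYP-D3(BJ)/def2-TZVP 2.5 kcal/mol: 0.3 kcal/mol apart, within the allowance; without the median added the miss is 0.3 kcal/mol; this step is one of the 111 steps counted.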